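The left side of the reaction has a ketene with an aryl ketone group next to it, and an alkyne with a methyl group on each carbon: `Clc1ccccc1[C:8]([CH:7]=[C:10]=[O:9])=[O:2].C[C:4]#[C:3]C>>C[c:4]1[o:2][c:8](-c2ccccc2Cl)[cH:7][c:10](=[O:9])[c:3]1C`. The step drawn here, read from left to right, is a [4+2] cycloaddition of an alpha-oxoketene with an alkyne to a 4H-pyran-4-one.

What does the oxoketene carry at its reacting atoms? C8 is a ketone carbon. It bears O2 through a double bond, C7, and an aryl ring with a chlorine on the ring position next to the point of attachment. C7 bears one hydrogen and is double-bonded to C10. C10 carries two double bonds, one to C7 and one to O9.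

And the alkyne? In `C[C:4]#[C:3]C`, C4 and C3 are joined by the triple bond. Each bears one methyl group and no hydrogen, and nothing else distinguishes them as drawn.

Which bonds are new? Two bonds form, both to the alkyne carbons. O2-C4 forms between the ketone oxygen and one alkyne carbon. C10-C3 forms between the ketene carbon and the other alkyne carbon.

Which of the existing bonds change as drawn? O2-C8 drops to a single bond. C7-C10 drops to a single bond. C8-C7 rises to a double bond. The triple bond C4-C3 becomes a double bond inside the new ring.

What does the product have that the reactants lack? In `C[c:4]1[o:2][c:8](-c2ccccc2Cl)[cH:7][c:10](=[O:9])[c:3]1C`, a six-membered ring runs through C4, O2, C8, C7, C10 and C3. O2 now bears C4 and C8. C4 bears O2 and its methyl group, and C3 bears C10 and its methyl group. C10 carries O9 as a ring carbonyl group.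

Barriers from the separated molecules, in electronic energy, in the gas phase, on geometries optimised at B3LYP-D3(BJ)/def2-SVP. At B3LYP-D3(BJ)/def2-SVP this step's barrier is 13.4 kcal/mol, at B3LYP-D3(BJ)/def2-TZVP 16.6 kcal/mol: a move by +3.2 kcal/mol. In its class, 127 steps computed alike, the same change comes to +3.4 kcal/mol in the median and to between +2.9 kcal/mol and +4.1 kcal/mol in eight of ten: this step lies inside that span. For a next step of this class computed alike: add the class's median to the barrier at B3LYP-D3(BJ)/def2-SVP and allow for 0.7 kcal/mol: in eight of ten or more of these steps the sum lay that near the barrier at B3LYP-D3(BJ)/def2-TZVP. For this step too the sum came within the allowance: 16.8 kcal/mol, 0.2 kcal/mol from its barrier at B3LYP-D3(BJ)/def2-TZVP; without the median added the miss is 3.2 kcal/mol; this step is one of the 127 steps counted.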